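Cyanomethyl member: `CO[C:1]([O:3][CH2:8][C:6](CC#N)=[CH2:2])=[CH2:4]>>CO[C:1](=[O:3])[CH2:4][CH2:2][C:6](CC#N)=[CH2:8]`

Dimethylcarbamoyl member: `CO[C:1](=[CH2:4])[O:3][CH2:8][C:6](C(=O)N(C)C)=[CH2:2]>>CO[C:1]([CH2:4][CH2:2][C:6](C(=O)N(C)C)=[CH2:8])=[O:3]`

As drawn, from left to right, either reaction is a Claisen-type [3,3]-sigmatropic rearrangement of an allyl vinyl or allyl aryl ether, sulfide or amine.

One swap separates the two structures: the group on C6 is a cyanomethyl group in the cyanomethyl member and a dimethylcarbamoyl group in the dimethylcarbamoyl member. The cyanomethyl group is attached through its methylene carbon, which carries a cyano group; the dimethylcarbamoyl group is attached through the carbonyl carbon of a dimethylamide group. Everything else is shared. Each reactant is an ether of O3: on one side O3 is bonded to C1, which carries a methoxy group and a double bond to the terminal methylene C4; on the other side it is bonded to the methylene C8, which is bonded to C6, and C6 is double-bonded to the terminal methylene C2. In both reactions C4-C2 forms and O3-C8 breaks. C1-O3 rises to a double bond, C8-C6 rises to a double bond, C4-C1 drops to a single bond and C6-C2 drops to a single bond. Note for later: C6 keeps its three carbon neighbours, and the varied group stands directly on it, next to C2 and C8, the atoms where a bond forms and a bond breaks. Each product is a methyl ester with C1 as its carbonyl carbon, joined through C4 and C2 to C6, which now carries the terminal methylene C8 and the varied group.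

Both media use one set of geometries, optimised in the gas phase; the numbers compared are electronic energies at B3LYP-D3(BJ)/def2-SVP; a barrier means, for both members, the height above the reactant at its lowest located minimum; which barrier is the lower is said only for gaps over 1.0 kcal/mol.

In the gas phase, the cyanomethyl member has a barrier of 21.5 kcal/mol and the dimethylcarbamoyl member one of 18.0 kcal/mol: the dimethylcarbamoyl member has the lower barrier, by 3.5 kcal/mol.

The cyanomethyl member's barrier stands at 20.4 kcal/mol and the dimethylcarbamoyl member's at 17.8 kcal/mol in a conductor-like polarizable continuum model of acetonitrile: the dimethylcarbamoyl member has the lower barrier, by 2.6 kcal/mol.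

From the gas phase to the conductor-like model of acetonitrile the cyanomethyl member's barrier moves by -1.1 kcal/mol and the dimethylcarbamoyl member's by -0.2 kcal/mol; the dimethylcarbamoyl member's barrier less the cyanomethyl member's makes a gap of -3.5 kcal/mol before the change and of -2.6 kcal/mol after, a move of 0.9 kcal/mol.

Across 1,479 counted pairs of 1,517 reactions in this class, by size, the median move is 1.3 kcal/mol for a barrier and 0.4 kcal/mol for a gap, and eight gaps of ten move by 1.0 kcal/mol or less; the order that is called in the gas phase, in 855 pairs, stands in the conductor-like model of acetonitrile in 730, is turned round in 1 and is too close to call in 124; the count takes in this pair too.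

If a further pair of this class is in question, the gap in the gas phase carries over to the conductor-like model of acetonitrile as it is, within 1.0 kcal/mol in eight cases of ten; a barrier by itself moves by 1.3 kcal/mol in the median, at least twice as far as a gap (0.4 kcal/mol); these numbers leave aside how near the continuum model comes to the truth.

This pair's own move of the gap, 0.9 kcal/mol, lies within the 1.0 kcal/mol that covers eight cases of ten; and the order stands: the lower barrier is the dimethylcarbamoyl member's in the gas phase and in the conductor-like model of acetonitrile.

How often such an estimate holds was counted on some computed cases of the class; for further cases it may hold less often.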